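`[CH2:4]=[S+:6][O-:7].C/[CH:5]=[CH:1]\c1cccc(C#N)c1>>C[C@H:5]1[CH2:4][S:6][O:7][C@H:1]1c1cccc(C#N)c1`

`[CH2:4]=[S+:6][O-:7].C/[CH:5]=[CH:1]\C(F)(F)F>>C[C@H:5]1[CH2:4][S:6][O:7][C@H:1]1C(F)(F)F`

As drawn, from left to right, either reaction is a 1,3-dipolar cycloaddition of a sulfine (a thiocarbonyl oxide) to an alkene.

What stays the same in the 3-cyanophenyl member and the trifluoromethyl member is the sulfine and the core of the alkene. The sulfine is a chain of three atoms: the methylene carbon C4 is double-bonded to S6, which bears a positive formal charge, and S6 is singly bonded to O7, which bears a negative one. The alkene has its double bond between C5 and C1; C5 carries a methyl group and a hydrogen, C1 carries a hydrogen and the varied group, and these two groups stand cis across the double bond. Two bonds form in both reactions: C4-C5 joins the methylene end of the sulfine to the methyl-bearing alkene carbon, and O7-C1 joins the oxygen end to the other alkene carbon. No bond breaks as drawn; C4-S6 drops to a single bond, and so does C5-C1. The one change is the group bonded directly to C1, an atom of the new O7-C1 bond. The 3-cyanophenyl member has there a benzene ring with a cyano group at its meta position, the trifluoromethyl member a carbon bearing three fluorines. Each product is an uncharged saturated ring of five atoms, running C1, C5, C4, S6, O7, with the methyl group on C5 and the varied group on C1.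

Each structure is the one optimised at B3LYP-D3(BJ)/def2-SVP, whatever the level of its energy; either member's barrier starts from the separated molecules; every barrier below is an electronic energy in the gas phase; at 1.0 kcal/mol or less a gap counts as too close to call. The barriers at B3LYP/def2-SVP are 17.1 kcal/mol for the 3-cyanophenyl member and 17.7 kcal/mol for the trifluoromethyl member; the gap, 0.6 kcal/mol, is too close to call. At B3LYP-D3(BJ)/def2-SVP the barrier is 7.9 kcal/mol for the 3-cyanophenyl member and 9.7 kcal/mol for the trifluoromethyl member: the two lie 1.8 kcal/mol apart, and the 3-cyanophenyl member has the lower barrier. From B3LYP/def2-SVP to B3LYP-D3(BJ)/def2-SVP the 3-cyanophenyl member's barrier moves by -9.2 kcal/mol and the trifluoromethyl member's by -8.0 kcal/mol; taken as the trifluoromethyl member's barrier less the 3-cyanophenyl member's, the gap is +0.6 kcal/mol at B3LYP/def2-SVP and +1.8 kcal/mol at B3LYP-D3(BJ)/def2-SVP, a move of 1.2 kcal/mol. With 436 pairs of 356 reactions of this class counted, barriers move by 10.2 kcal/mol in the median, gaps by 0.6 kcal/mol, each taken without its sign; in eight of ten pairs the gap moves by 1.1 kcal/mol at most; among the 280 pairs with a called gap at B3LYP/def2-SVP the order is the same at B3LYP-D3(BJ)/def2-SVP for 250, the other way round for none and too close to call for 30; this pair is one of those counted. Where a further pair of the class comes in, carry the gap over from B3LYP/def2-SVP to B3LYP-D3(BJ)/def2-SVP unchanged and allow 1.1 kcal/mol, which covers eight cases of ten; a single barrier is another matter: its median move, 10.2 kcal/mol, is at least twice the gap's, 0.6 kcal/mol; none of these numbers says how accurate either level is. Worked on this pair: a move of 1.2 kcal/mol, beyond the 1.1 kcal/mol that eight of ten keep; the order of the two is too close to call at B3LYP/def2-SVP and called at B3LYP-D3(BJ)/def2-SVP, with the 3-cyanophenyl member the lower.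

How often such an estimate holds was counted on some computed cases of the class; for further cases it may hold less often.

A basis as small as def2-SVP describes oxidised sulfur poorly. Outside that comparison, on the same geometries, the more reliable ωB97M-V/def2-TZVP gives barriers of 19.7 kcal/mol for the 3-cyanophenyl member and 21.5 kcal/mol for the trifluoromethyl member.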